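Take the structures alone: `c1ccccc1COc1nn2CCC[C@H](c2c1)[N:7](Cc1ccccc1)CCC[CH2:4][Br:5]>>[Br-:5].c1c(nn2c1[C@H]([N+:7]1([CH2:4]CCC1)Cc1ccccc1)CCC2)OCc1ccccc1`. The forecaster thought that the chain end looked open to attack and that bromide should leave readily. It reasoned that five-membered closure should freeze only a few chain rotations. As drawn, the step is a displacement of bromide by an amine of the same chain, which closes a ring. What counts against so easy a reading? The forecaster reasoned that a neutral molecule must here create separated charge, and that this should make the climb costly. It argued that only electrostatic attraction to the nitrogen would restrain the departing bromide. The forecaster expected some further cost at N7 as it becomes four-coordinate. The forecaster judged that the tether would bend the angle at C4 below linear. Organising a relaxed chain would add to the bill as well.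

The forecaster also pictured the transition state as late for the leaving bromide, with the carbon-bromine bond strongly stretched. It reasoned that the ring constraint would favour a tight approach. C4-N7 should be well developed there but clearly longer than in the product.

Two things have to be known, then: how high the climb is, and where the two changing bonds stand at the top.

The energies and geometries were produced by OrbMol v2, a neural network potential. Throughout, numbers mean gas-phase electronic energy, counted from the reactant-side minimum, where nothing else is named.

The height comes before anything else. The calculation yields a barrier that comes to 29.7 kcal/mol. The blind forecast of 23.0 kcal/mol for the barrier was 6.7 kcal/mol too low. And what of the two sides of the step, the open chain against the closed ring with its bromide? Next comes a reaction energy of 11.1 kcal/mol from one end of the path to the other, the products lying together as an ion pair. The path started from one starting conformer.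

Now the bonds, and a word on the measure used for them: GFN2-xTB supplied the bond orders, of Wiberg's kind. What has to be asked of the carbon-bromine bond is how far it has stretched. The optimised structures give Br5-C4 measuring 1.95 Å at the path's reactant end, set beside a Br5-C4 separation of 2.54 Å at the transition state. The forecast of 2.50 Å for Br5-C4 turned out 0.04 Å too short. How much of that bond remains at the top? The answer is a bond order of 0.52 for Br5-C4.

The same questions go to the bond that forms. Its strength at the transition state is put at a bond order of 0.35 for C4-N7. For its length a reference is needed, and the closed ring supplies a C4-N7 distance of 1.51 Å at the end of the path. Against that reference stands a C4-N7 distance of 2.01 Å in the transition structure. The guess of 2.10 Å for C4-N7 ended up 0.09 Å too long. The potential aims to copy ωB97M-V with def2-TZVPD. The uphill reaction energy belongs to the gas phase. A polar solvent stabilises the ammonium and bromide ions, and there such a ring closure runs downhill.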